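The formyl member: `C[S@@:5](=[O:8])[CH2:2][CH2:4]C=O>>C[S:5][OH:8].O=C[CH:4]=[CH2:2]`

The acetamido member: `CC(=O)N[CH2:4][CH2:2][S@@:5](C)=[O:8]>>CC(=O)N[CH:4]=[CH2:2].C[S:5][OH:8]`

The pair shown is made of two reactions of a single class: from left to right as drawn, a sulfoxide syn elimination each time.

One group changes between the two structures: C4 carries a formyl group in the formyl member and an acetamido group, attached through its nitrogen, in the acetamido member. The left-hand side of each reaction is a single molecule, a sulfoxide in which S5 carries a methyl group and O8 and is bonded to C2, and C2 is bonded to C4. H4 sits on C4. The right-hand side is two molecules. One is the same in both members: a methyl group on S5, S5 on O8, O8 on H4. The other is an alkene made of C2 and C4. H4-O8 is the new bond. H4-C4 breaks, C2-S5 breaks, S5-O8 drops to a single bond, and C4-C2 rises to a double bond. On both sides the changed group stands directly on C4, an atom whose bonds change.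

The four numbers rest on the structures optimised at B3LYP-D3(BJ)/def2-SVP, on which the harmonic frequencies are computed at the same level; the four reaction energies are computed at B3LYP-D3(BJ)/def2-SVP for the gas phase; both reaction energies are defined alike: the difference between the separate, relaxed molecules of the two sides, with the left-hand side subtracted; two reaction energies within 1.0 kcal/mol of each other are too close to call; otherwise the more negative one is named as the lower; free energy is meant at 298.15 K, with each molecule as an ideal gas at 1 atm; one molecule ends as two in both reactions: translation and rotation are gained at the cost of vibration, a gain of entropy that the free energy counts and the electronic energy does not.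

In electronic energy the reaction energy of the formyl member is 11.4 kcal/mol and that of the acetamido member 11.0 kcal/mol; neither is named as the lower, since 0.4 kcal/mol is too close to call.

The formyl member's reaction energy in free energy amounts to -3.1 kcal/mol, the acetamido member's to -4.5 kcal/mol, so that the acetamido member lies 1.4 kcal/mol lower.

Subtracting the formyl member's reaction energy from the acetamido member's gives the energy of a formal exchange: the acetamido member's reaction forwards, the formyl member's backwards.

From electronic energy to free energy, -14.5 kcal/mol is the shift of the formyl member's reaction energy and -15.5 kcal/mol that of the acetamido member's; the difference between the two changes by 1.0 kcal/mol, from -0.4 kcal/mol to -1.4 kcal/mol.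

In this class, where 74 pairs of 69 reactions are counted, a reaction energy shifts by 15.5 kcal/mol in the median, a difference by 0.8 kcal/mol (sizes only); eight in ten differences change by 1.5 kcal/mol at most; for the 47 pairs that can be ranked in electronic energy, the ranking in free energy is the same in 40, reversed in none and too close to call in 7; this pair was itself counted.

For a pair of the class that was not counted, the difference in electronic energy serves as the estimate in free energy, to within 1.5 kcal/mol eight times out of ten; of the 47 ranked pairs the ranking survives in 40; for a single reaction energy the median shift is 15.5 kcal/mol, two times the difference's 0.8 kcal/mol or more; whether the harmonic treatment is right in itself, these counts do not say.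

This pair's own difference changes by 1.0 kcal/mol between the two settings, within the rule's 1.5 kcal/mol; and a ranking is possible in free energy (the acetamido member lower) but not in electronic energy.

How often such an estimate holds was counted on some computed cases of the class; for further cases it may hold less often.

With the geometries unchanged, a better level, ωB97M-V/def2-TZVP, gives electronic reaction energies of +17.4 kcal/mol for the formyl member and +17.7 kcal/mol for the acetamido member. In free energy that makes +2.9 kcal/mol for the formyl member and +2.2 kcal/mol for the acetamido member, which is uphill, not downhill.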